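`CC(C)c1ccc[c:3](-[c:5]2[n:6][o:9][c:4](=O)[o:7]2)c1`

The benzene ring of the reactant carries two groups, meta to each other: an isopropyl group and, on the ring carbon C3, a five-membered heterocycle joined through its carbon C5. The reaction as drawn is `CC(C)c1ccc[c:3](-[c:5]2[n:6][o:9][c:4](=O)[o:7]2)c1>>CC(C)c1ccc[c:3]([N:6]=[C:5]=[O:7])c1.O=[C:4]=[O:9]`. As drawn, from left to right, this step is a loss of carbon dioxide from a dioxazolone to an isocyanate (the Lossen type). The heterocycle runs from C5 through N6, O9, C4 and O7 and closes back on C5. C5 is bonded to the benzene carbon C3 and to the ring atoms N6 and O7. N6 carries no substituent outside the heterocycle; its two neighbours are C5 and O9. C4 is the carbonyl carbon of the heterocycle: it is bonded to the ring oxygens O9 and O7 and holds an unlabelled exocyclic oxygen by a double bond, so three oxygen atoms surround this carbon. Both benzene carbons flanking C3 bear hydrogen, and the isopropyl group stands on neither reacting atom. Three bonds break: C3-C5, which ties the heterocycle to the benzene ring, the nitrogen-oxygen bond N6-O9, and C4-O7. One bond forms, C3-N6. C5-O7 rises to a double bond, and O9-C4 rises to a double bond. The heterocycle is gone on the product side, which holds two molecules. In `CC(C)c1ccc[c:3]([N:6]=[C:5]=[O:7])c1`, C3 bears N6 in place of C5, and N6, C5 and O7 make up the isocyanate group, with C5 doubly bonded to both neighbours. The second molecule, `O=[C:4]=[O:9]`, is carbon dioxide, built from C4, O9 and the unlabelled oxygen. On geometries from B3LYP-D3(BJ)/def2-SVP throughout: electronic energies in the gas phase, with barriers from the reactant at its lowest located minimum. This step's barrier reads 49.8 kcal/mol at M06-2X/def2-TZVP and 45.1 kcal/mol at ωB97M-V/def2-TZVP, a move by -4.7 kcal/mol. Among the 132 steps of its class computed alike the median move is -4.2 kcal/mol; between -4.8 kcal/mol and -3.6 kcal/mol lie eight of ten: this step lies inside that span. The barrier at M06-2X/def2-TZVP with the class's median added came within 0.6 kcal/mol of the barrier at ωB97M-V/def2-TZVP in eight of ten or more of these steps: allow for as much on a next step of the class. For this step the sum is 45.6 kcal/mol and the barrier at ωB97M-V/def2-TZVP 45.1 kcal/mol: 0.5 kcal/mol apart, within the allowance.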